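`CC(C)O[C@H:2]1[CH:5]=[CH:4][O:6]1>>CC(C)O/[CH:2]=[CH:5]/[CH:4]=[O:6]`

`C[Si](C)(C)[C@H:2]1[CH:5]=[CH:4][O:6]1>>C[Si](C)(C)/[CH:2]=[CH:5]/[CH:4]=[O:6]`

Each of the two reactions drawn here, read from left to right, is a four-electron ring opening of a 2H-oxete.

Both the isopropoxy member and the trimethylsilyl member react at the same four ring atoms: C2, C5, C4 and O6. In each reactant these atoms form a four-membered ring, with C2 bonded to O6 and to C5, a double bond between C5 and C4, and a single bond from C4 to O6. C2 is the one saturated ring carbon and carries one hydrogen besides its substituent. The bond that breaks is O6-C2, and the ring opens there. O6-C4 rises to a double bond, C5-C2 rises to a double bond, and C4-C5 drops to a single bond. The one group that is changed stands on C2, an atom that loses a bond: the isopropoxy member has an isopropoxy group there, attached through its oxygen, and the trimethylsilyl member has a trimethylsilyl group, attached through silicon. Each product is an open chain: an aldehyde at C4, with O6 as its carbonyl oxygen, and a double bond between C5 and C2, which still bears the changed group.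

No lower barrier is named where the two lie within 1.0 kcal/mol; the numbers compared are electronic energies in the gas phase; the zero of both barriers is the reactant at its lowest located minimum; no structure is optimised anew for either level: the geometries are those of B3LYP-D3(BJ)/def2-SVP.

At B3LYP-D3(BJ)/def2-SVP the barrier is 9.4 kcal/mol for the isopropoxy member and 25.4 kcal/mol for the trimethylsilyl member; the gap is 16.0 kcal/mol, and the lower barrier is the isopropoxy member's.

For the isopropoxy member the barrier at ωB97M-V/def2-TZVP is 11.9 kcal/mol, for the trimethylsilyl member it is 28.3 kcal/mol: the two lie 16.4 kcal/mol apart, and the isopropoxy member has the lower barrier.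

The isopropoxy member's barrier moves by +2.5 kcal/mol from B3LYP-D3(BJ)/def2-SVP to ωB97M-V/def2-TZVP, the trimethylsilyl member's by +2.9 kcal/mol; with its sign, as the trimethylsilyl member's barrier less the isopropoxy member's, the gap reads +16.0 kcal/mol and then +16.4 kcal/mol: a move of 0.4 kcal/mol.

Over 368 counted pairs, made of 264 reactions of this class, barriers move by 3.5 kcal/mol in the median, gaps by 0.3 kcal/mol, each taken without its sign; in eight of ten pairs the gap moves by 1.5 kcal/mol at most; the order that is called at B3LYP-D3(BJ)/def2-SVP, in 296 pairs, stands at ωB97M-V/def2-TZVP in 279, is turned round in none and is too close to call in 17; the count holds this pair too.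

As for a further pair of this class, the gap at B3LYP-D3(BJ)/def2-SVP stands for the gap at ωB97M-V/def2-TZVP, give or take 1.5 kcal/mol in eight cases of ten; against a gap's 0.3 kcal/mol, a barrier's own median move is 3.5 kcal/mol: twice as much or more; these numbers leave aside how near either level comes to the truth.

With 0.4 kcal/mol, the move of this pair's gap lies within the 1.5 kcal/mol that eight of ten keep; the order of the two holds, with the isopropoxy member the lower at B3LYP-D3(BJ)/def2-SVP as at ωB97M-V/def2-TZVP.

How often such an estimate holds was counted on some computed cases of the class; for further cases it may hold less often.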